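Bonds to break in `C[C@]1(C=O)C[C@H:3]2[CH:6]=[CH:5][C@@H:1]1[C:9](=O)[O:7]2>>O=[C:9]=[O:7].C[C@]1(C=O)C[CH:3]=[CH:6][CH:5]=[CH:1]1`: C1-C9 and C3-O7, and nothing has to be made between atoms not already joined. As drawn, from left to right, this step is a retro-Diels-Alder loss of carbon dioxide from the bicyclic adduct of a 2-pyrone and an alkene. Reactant first, `C[C@]1(C=O)C[C@H:3]2[CH:6]=[CH:5][C@@H:1]1[C:9](=O)[O:7]2`: C1 and C3 are the two bridgeheads, each carrying one hydrogen. Three two-atom bridges join them. One is the alkene pair, C5 on C1 and C6 on C3. One is the carbonyl carbon C9 on C1 with the ring oxygen O7 on C3. The third is a saturated pair with no labels, a ring carbon on C1 and a methylene on C3, and that ring carbon holds a methyl group and a formyl group. C9 and O7 leave with the carbonyl oxygen as carbon dioxide, `O=[C:9]=[O:7]`, and O7-C9 rises to a double bond. In the ring left behind, C1-C5 rises to a double bond, C6-C3 rises to a double bond, and C5-C6 drops to a single bond. That ring, `C[C@@]1(C=O)C=CC=CC1`, is a six-membered cyclohexadiene. One level serves throughout, B3LYP-D3(BJ)/def2-SVP, and the energies are electronic; each barrier stands above the reactant at its lowest located minimum; the geometries are those optimised in the gas phase, and a solvent model enters by single-point energies on them. This step's barrier is 30.4 kcal/mol in the gas phase and 29.4 kcal/mol in a conductor-like polarizable continuum model of toluene, and the shift is -1.0 kcal/mol. Among the steps counted for the class, 400 in all, this change of medium moves the barrier by -0.9 kcal/mol in the median; -1.2 kcal/mol to -0.3 kcal/mol covers eight of ten steps; this step is one of the counted; it lies within that span. Where a further step of this class comes in, to get the barrier in the conductor-like model of toluene, take 0.9 kcal/mol off the one in the gas phase; the margin on that is 0.6 kcal/mol (so far does the span reach from its median); the margin is on the shift alone, not on how true the continuum model is; the margin of this class is larger than half of its median shift (0.6 kcal/mol against 0.9 kcal/mol): in eight of ten counted steps the barrier shifts the same way, by -1.2 kcal/mol at one end and -0.3 kcal/mol at the other. This step's barrier by the rule is 30.4 kcal/mol less 0.9 kcal/mol, which is 29.5 kcal/mol, beside 29.4 kcal/mol computed in the conductor-like model of toluene, a distance of 0.1 kcal/mol, inside the margin; without the 0.9 kcal/mol of the rule the gap is 1.0 kcal/mol.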